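`C[C:7](=O)[O:5]/[CH:3]=[N:1]/C1CC1>>C[C:7](=O)[N:1](C1CC1)[CH:3]=[O:5]`

`CC(C)/[N:1]=[CH:3]/[O:5][C:7](C)=O>>CC(C)[N:1]([C:7](C)=O)[CH:3]=[O:5]`

Each of the two reactions drawn here, read from left to right, is a Mumm rearrangement.

The single change between the two structures is the group on N1: a three-membered carbon ring in the cyclopropyl member, an isopropyl group in the isopropyl member. This group sits directly on N1, an atom that gains a bond in the reaction. In each reactant N1 is doubly bonded to C3, C3 bears one hydrogen and is singly bonded to O5, and O5 carries an acetyl group through its carbonyl carbon C7. In both members the acetyl group is transferred from oxygen to nitrogen: the N1-C7 bond forms and the O5-C7 bond breaks. C3-N1 drops to a single bond and C3-O5 rises to a double bond. Each product is an imide: N1 bears the acetyl group, a formyl group made up of C3 and O5, and the group of its member.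

Either member's barrier starts from the reactant at its lowest located minimum; all barriers here come from one level, B3LYP-D3(BJ)/def2-SVP, in the gas phase; gaps of 1.0 kcal/mol or less are left uncalled; both kinds of energy rest on the geometries computed at B3LYP-D3(BJ)/def2-SVP, and the harmonic frequencies are computed there too; 298.15 K and 1 atm, ideal gas, are the conditions of the free energies.

The barriers in electronic energy are 21.6 kcal/mol for the cyclopropyl member and 23.5 kcal/mol for the isopropyl member: the cyclopropyl member has the lower barrier, by 1.9 kcal/mol.

In free energy the barrier is 21.9 kcal/mol for the cyclopropyl member and 23.4 kcal/mol for the isopropyl member, a gap of 1.5 kcal/mol with the cyclopropyl member as the lower.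

With the change of the kind of energy the cyclopropyl member's barrier moves by +0.3 kcal/mol and the isopropyl member's by -0.1 kcal/mol; with its sign, as the isopropyl member's barrier less the cyclopropyl member's, the gap reads +1.9 kcal/mol and then +1.5 kcal/mol: a move of 0.4 kcal/mol.

Among 141 counted pairs that 117 reactions of the class form, the sizes of the moves have these medians: 0.3 kcal/mol for a barrier, 0.3 kcal/mol for a gap; for eight of ten gaps the move is 0.6 kcal/mol or less; among the 74 pairs with a called gap in electronic energy the order is the same in free energy for 69, the other way round for none and too close to call for 5; the count takes in this pair too.

If a further pair of this class is in question, the gap in electronic energy carries over to free energy as it is, within 0.6 kcal/mol in eight cases of ten; a single barrier moves no further here than a gap: 0.3 kcal/mol in the median against 0.3 kcal/mol; these numbers are on the change of the kind of energy alone, not on how true the harmonic treatment is.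

This pair's own move of the gap, 0.4 kcal/mol, lies within the 0.6 kcal/mol that covers eight cases of ten; the cyclopropyl member has the lower barrier in electronic energy and in free energy alike: the order holds.

How often such an estimate holds was counted on some computed cases of the class; for further cases it may hold less often.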